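In the step `CC(=O)[C:7]#[N+:1][S-:8].C/[CH:9]=[N:6]/C>>CC(=O)[C:7]1=[N:1][S:8][C@H:9](C)[N:6]1C`, the bonds to be made are C7-N6 and S8-C9, and no atom leaves its partner. The step drawn here, read from left to right, is a 1,3-dipolar cycloaddition of a nitrile sulfide to an imine. On the left stands an open-chain molecule whose C7 carries an acetyl group and is joined by a triple bond to N1; N1 bears a formal positive charge and is bonded to the terminal S8, which bears a formal negative charge. Its partner is the imine, with a double bond between C9 and N6; C9 carries a methyl group and one hydrogen, and N6 carries a methyl group. On the right stands a single neutral molecule with a five-membered ring of C7, N1, S8, C9 and N6. C7-N1 is drawn there as a double bond, and N6-C9 drops to a single bond. In the product, C7 has N1, N6 and the acetyl carbon as its neighbours, and N6 is bonded to C7, C9 and its methyl carbon. C9 is a stereocentre bearing S8, N6, a methyl group and a hydrogen, drawn with one defined configuration. The two levels differ in how the energy is computed, not in the structures: the geometries are those of B3LYP-D3(BJ)/def2-SVP; all energies are electronic energies in the gas phase; reaction energies are differences between the separate, relaxed molecules of the two sides. At M06-2X/def2-TZVP this step's reaction energy is -46.7 kcal/mol; at ωB97M-V/def2-TZVP it is -51.0 kcal/mol; the shift is -4.3 kcal/mol. Over 69 counted steps of this class, shifts run from -5.3 kcal/mol to -3.7 kcal/mol in eight cases of ten, with a median of -4.5 kcal/mol; among those counted, this step lies inside that span. On a further step of the class, take 4.5 kcal/mol off the value at M06-2X/def2-TZVP, and the result estimates that step's reaction energy at ωB97M-V/def2-TZVP, with a margin of 0.8 kcal/mol, that span's farthest reach from its median; it is the shift's spread that the margin measures: how near either level comes to the true value is another matter. For this step the rule yields -46.7 kcal/mol less 4.5 kcal/mol, that is -51.2 kcal/mol; the calculation at ωB97M-V/def2-TZVP has -51.0 kcal/mol; the difference, 0.2 kcal/mol, is inside the margin.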